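One look at `C[C:3](=O)[N:7](C)/[CH:6]=[N:2]/c1ccoc1>>C[C:3](=O)[N:2](c1ccoc1)/[CH:6]=[N:7]/C` goes to the acetyl carbon C3, bonded to N7 on the left and to N2 on the right. N7 carries a methyl group, N2 carries a furan ring, and C6, a single carbon with one hydrogen, links the two nitrogens. C3-N2 forms and C3-N7 breaks in this step, while N7-C6 rises to a double bond and C6-N2 drops to a single bond. The step drawn here, read from left to right, is a 1,3-shift of an acyl group between the two nitrogens of an amidine.

The forecaster pictured one single move, with C3 close to tetrahedral and bridging both nitrogens at the transition state. It reasoned that this bridged arrangement would be costly. The forecaster argued that the conjugation between C3 and N7 would have to weaken as N7 let go. The forecaster judged the lone pair on N2 to be only moderately nucleophilic, taking that pair to be spread into the furan ring and, mistakenly, into the amidine unit, though this imine lone pair lies in the plane of that unit, outside its π system. The forecaster thought the furan ring would neither strongly assist nor strongly block the attack. The forecaster concluded that these costs would fix the height of the barrier. The forecaster argued that one acylated amidine would simply be exchanged for another, so the step should be close to thermoneutral. That balance should put the transition state near the middle of the path, with two partial bonds of similar length. The forecaster expected both partial bonds to run clearly past a normal amide bond. The forecaster expected the forming bond C3-N2 to be slightly longer than the breaking bond C3-N7, since N7 should still hold C3 somewhat more tightly through its remaining conjugation.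

Now the calculation. For this step, energies are given in electronic energy at ωB97M-V/def2-TZVP//B3LYP-D3(BJ)/def2-SVP in the gas phase, unless something else is named, and a barrier is counted from the minimum at the reactant end of the path. The step as drawn comes with a reaction energy of 4.3 kcal/mol in electronic energy between the minima at the two ends of the path at ωB97M-V/def2-TZVP//B3LYP-D3(BJ)/def2-SVP in the gas phase. At this level and between these minima, the step is more uphill than the forecaster's guess of close to thermoneutral.

How high is the climb? The barrier in electronic energy above the minimum at the reactant end of the path in the gas phase, always with the saddle point and the minima on both sides as optimised at B3LYP-D3(BJ)/def2-SVP, comes to 37.8 kcal/mol at B3LYP-D3(BJ)/def2-SVP, 40.0 kcal/mol at M06-2X/6-311+G(d,p), 37.8 kcal/mol at ωB97X-D/6-311+G(d,p), 38.3 kcal/mol at ωB97X-D/def2-SVP and 38.4 kcal/mol at ωB97M-V/def2-TZVP. The blind forecast of 31.0 kcal/mol for the barrier in electronic energy above the minimum at the reactant end of the path at ωB97M-V/def2-TZVP//B3LYP-D3(BJ)/def2-SVP in the gas phase came out 7.4 kcal/mol too low.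

What does the surrounding medium do to that climb? Going from the gas phase to the SMD (solvation model based on density) continuum model of acetonitrile at B3LYP-D3(BJ)/def2-SVP, in electronic energy, lowers the barrier, counted from the reactant at its lowest located minimum, by 1.2 kcal/mol. A second description of the same medium stands beside it: going from the gas phase to a conductor-like polarizable continuum model of acetonitrile at B3LYP-D3(BJ)/def2-SVP, in electronic energy, lowers the barrier, counted from the reactant at its lowest located minimum, by 1.1 kcal/mol. With the remaining medium, going from the gas phase to a conductor-like polarizable continuum model of toluene at B3LYP-D3(BJ)/def2-SVP, in electronic energy, moves the barrier, counted from the reactant at its lowest located minimum, by 0.5 kcal/mol, which counts as about the same.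

Back to the structures, and to the two bonds at C3. On the leaving side the optimised structure shows C3-N7 at 1.41 Å at the reactant end of the path. That bond then reaches C3-N7 at 1.82 Å at the transition state. The forecast of 1.85 Å for C3-N7 came out 0.03 Å too long, which counts as a hit. On the arriving side the product holds C3-N2 at 1.42 Å at the product end of the path. Its partial form in the saddle structure is C3-N2 at 1.76 Å at the transition state. The forecast of 1.90 Å for C3-N2 came out 0.14 Å too long, which counts as a hit. Set side by side, C3-N2 at the transition state, 1.76 Å, is shorter than C3-N7, 1.82 Å. The forecaster's guess that C3-N2 would be slightly longer than C3-N7 does not hold.

Lengths give one view of the saddle point, and bond orders give another. Here charges are IAO charges and bond orders are Wiberg bond orders in the IAO basis, at B3LYP-D3(BJ)/def2-SVP. The two bonds at C3 show a bond order of 0.55 for C3-N2 at the transition state and a bond order of 0.50 for C3-N7. Inside the amidine unit the computed structure has a bond order of 1.51 for N7-C6 and a bond order of 1.38 for C6-N2.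

The charges on the three reacting atoms can be read in pairs. The arriving nitrogen goes from -0.32 e on N2 at the reactant end of the path to -0.23 e on N2 at the transition state. The leaving nitrogen goes from -0.15 e on N7 at the reactant end of the path to -0.24 e on N7 at the transition state. The acetyl carbon goes from 0.43 e on C3 at the reactant end of the path to 0.46 e on C3 at the transition state.

How far has each bond come? C3-N2 has covered 51% of the way to its product bond order, and C3-N7 has covered 55% of the way to its product bond order. On average the two forming and breaking bonds stand at 53% of their change in bond order. The two bonds are rated by a synchronicity of 0.96 at the transition state. At the transition state, C3-N7 and C3-N2 are about equally far along.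

And the place of the saddle point on the path? The blind forecast that the transition state would be central holds: the saddle point is central.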